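`C[C:9](=[O:3])[C:1](c1ncco1)=[C:7]=[O:10].CO[C:5]#[CH:8]>>CO[c:5]1[o:3][c:9](C)[c:1](-c2ncco2)[c:7](=[O:10])[cH:8]1`

`C[C:9](=[O:3])[C:1](c1cccnc1)=[C:7]=[O:10].CO[C:5]#[CH:8]>>CO[c:5]1[o:3][c:9](C)[c:1](-c2cccnc2)[c:7](=[O:10])[cH:8]1`

Read from left to right, both reactions drawn here are of one class: each is a [4+2] cycloaddition of an alpha-oxoketene with an alkyne to a 4H-pyran-4-one.

The single change between the two structures is the group on C1: an oxazol-2-yl ring in the oxazol-2-yl member and a 3-pyridyl ring in the 3-pyridyl member. The oxazol-2-yl group is a five-membered ring joined through the carbon that stands between its oxygen and its nitrogen. The 3-pyridyl group is a six-membered ring joined through a carbon with one ring carbon between it and the nitrogen. Everything else is common to both members. The alpha-oxoketene carries on C1 an acetyl group, with C9 as its carbonyl carbon and O3 as its oxygen, and a ketene unit, C7 with O10. The partner is methoxyacetylene, a terminal alkyne: C5 bears the methoxy group and C8 bears hydrogen. Two bonds form: O3-C5 joins the acetyl oxygen to the methoxy-bearing alkyne carbon, and C7-C8 joins the ketene carbon to the terminal alkyne carbon. No bond breaks as drawn. O3-C9 drops to a single bond, C1-C7 drops to a single bond, C5-C8 drops to a double bond, and C9-C1 rises to a double bond. The group that differs stands on C1, an atom in neither new bond, directly next to C7, one end of the new C7-C8 bond. Each product is a six-membered ring with one oxygen in the ring. That ring runs through O3, C9, C1, C7, C8 and C5, with the methoxy group on C5, a methyl group on C9, O10 as a ketone oxygen on C7, and the oxazol-2-yl or 3-pyridyl group on C1.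

The geometries come from B3LYP-D3(BJ)/def2-SVP for both levels; every barrier below is an electronic energy in the gas phase; for either member a barrier is the height above the separated molecules; a gap is called only where it is larger than 1.0 kcal/mol. At M06-2X/def2-TZVP, the oxazol-2-yl member has a barrier of 10.5 kcal/mol and the 3-pyridyl member one of 12.0 kcal/mol; the oxazol-2-yl member's is the lower by 1.5 kcal/mol. At ωB97M-V/def2-TZVP one finds a barrier of 10.2 kcal/mol for the oxazol-2-yl member and of 11.0 kcal/mol for the 3-pyridyl member: the two lie 0.8 kcal/mol apart, too close to call. The change from M06-2X/def2-TZVP to ωB97M-V/def2-TZVP moves the oxazol-2-yl member's barrier by -0.3 kcal/mol and the 3-pyridyl member's by -1.0 kcal/mol: the gap (the 3-pyridyl member's barrier less the oxazol-2-yl member's) goes from +1.5 kcal/mol to +0.8 kcal/mol and so moves by 0.7 kcal/mol. Among 333 counted pairs that 229 reactions of the class form, a gap moves by 0.3 kcal/mol in the median where a barrier moves by 0.9 kcal/mol (sizes alone), and by 0.5 kcal/mol or less in eight pairs of ten; among the 231 pairs with a called gap at M06-2X/def2-TZVP the order is the same at ωB97M-V/def2-TZVP for 212, the other way round for none and too close to call for 19; this pair is among those counted. With a further pair of the class in view, what the gap is at M06-2X/def2-TZVP serves as the estimate at ωB97M-V/def2-TZVP, and eight of ten stay within 0.5 kcal/mol of that; a single barrier is another matter: its median move, 0.9 kcal/mol, is at least twice the gap's, 0.3 kcal/mol; what is counted is what the change of level does to a pair's gap, not the error of either level. This pair's own move of the gap, 0.7 kcal/mol, lies beyond the 0.5 kcal/mol that covers eight cases of ten; the order of the two is called at M06-2X/def2-TZVP and too close to call at ωB97M-V/def2-TZVP.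

How often such an estimate holds was counted on some computed cases of the class; for further cases it may hold less often.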